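Question: for the addition of `COC(=O)[C:5](C#N)=[N+:7]=[N-:3]` to `[CH:6]#[C:8]C(F)(F)F`, how does the computed barrier depend on the level at which the energy is evaluated?

The bonds change within a ring of five reacting atoms at the saddle point: C5, N7, N3, C8 and C6. In the labelled form the step is `COC(=O)[C:5](C#N)=[N+:7]=[N-:3].FC(F)(F)[C:8]#[CH:6]>>COC(=O)[C@:5]1(C#N)[N:7]=[N:3][C:8](C(F)(F)F)=[CH:6]1`. The diazo compound `COC(=O)[C:5](C#N)=[N+:7]=[N-:3]` carries an ester group and a cyano group on C5, and from C5 the chain runs through N7 to the terminal N3. The alkyne `FC(F)(F)[C:8]#[CH:6]` carries the trifluoromethyl group on C8, while C6 bears the hydrogen. Two bonds form: C5-C6 is a new bond between the diazo carbon and the unsubstituted alkyne carbon, and N3-C8 is a new bond between the terminal nitrogen and the carbon that holds the trifluoromethyl group. Within the diazo unit, C5-N7 drops to a single bond. The alkyne bond C6-C8 is drawn triple in the reactant and double in the product `COC(=O)[C@:5]1(C#N)[N:7]=[N:3][C:8](C(F)(F)F)=[CH:6]1`. In the transition state, the ester carbonyl group is s-trans to the reacting C5-N7 double bond.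

The saddle point and the minima on both sides were optimised at B3LYP-D3(BJ)/def2-SVP in the gas phase. Every other level named below is a single point on those geometries. An energy needs a convention, which is this: barriers are counted from the separated molecules; unless something else is named they are given in electronic energy, in the gas phase, at B3LYP-D3(BJ)/def2-SVP.

What does leaving the geometry's own level do to the barrier of this step? Which way does each change go, and by how much? The levels are taken by name, starting with the one that keeps the same basis set. For that level, in electronic energy in the gas phase, the change from B3LYP-D3(BJ)/def2-SVP to B3LYP/def2-SVP//B3LYP-D3(BJ)/def2-SVP raises the barrier, counted from the separated molecules, by 6.8 kcal/mol. With the other basis set, in electronic energy in the gas phase, the change from B3LYP-D3(BJ)/def2-SVP to B3LYP/6-31G(d)//B3LYP-D3(BJ)/def2-SVP raises the barrier, counted from the separated molecules, by 5.1 kcal/mol (this shift includes the effect of dropping the dispersion correction). For the remaining level, in electronic energy in the gas phase, the change from B3LYP-D3(BJ)/def2-SVP to ωB97M-V/def2-TZVP//B3LYP-D3(BJ)/def2-SVP raises the barrier, counted from the separated molecules, by 4.6 kcal/mol.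

How high, then, is the barrier itself at each level? The starting value, at the level of the geometries, is a barrier in electronic energy above the separated molecules at B3LYP-D3(BJ)/def2-SVP in the gas phase that comes to 14.7 kcal/mol. The single point in the same basis set yields a barrier in electronic energy above the separated molecules at B3LYP/def2-SVP//B3LYP-D3(BJ)/def2-SVP in the gas phase that comes to 21.5 kcal/mol. Next in the order stands a barrier in electronic energy above the separated molecules at B3LYP/6-31G(d)//B3LYP-D3(BJ)/def2-SVP in the gas phase that comes to 19.8 kcal/mol. The last single point on these structures returns a barrier in electronic energy above the separated molecules at ωB97M-V/def2-TZVP//B3LYP-D3(BJ)/def2-SVP in the gas phase that comes to 19.3 kcal/mol.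

What does the closing of the two bonds give back between the two sides? At the level of the geometries the calculation finds a -41.0 kcal/mol reaction energy in electronic energy between the separate, relaxed molecules of the two sides at B3LYP-D3(BJ)/def2-SVP in the gas phase. In the same basis set comes a -34.4 kcal/mol reaction energy in electronic energy between the separate, relaxed molecules of the two sides at B3LYP/def2-SVP//B3LYP-D3(BJ)/def2-SVP in the gas phase. Then there is a -38.0 kcal/mol reaction energy in electronic energy between the separate, relaxed molecules of the two sides at B3LYP/6-31G(d)//B3LYP-D3(BJ)/def2-SVP in the gas phase. The series closes with a -43.1 kcal/mol reaction energy in electronic energy between the separate, relaxed molecules of the two sides at ωB97M-V/def2-TZVP//B3LYP-D3(BJ)/def2-SVP in the gas phase.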